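`C[NH:2]/[C:6](O)=[N:7]\[CH3:8]`

A: What does one methyl group on N2 do to the barrier of a step in which N2 takes a methyl carbon from N7?

B: Show me the two reactants.

A: The hydrogen member is `C[NH:2]/[C:6](O)=[N:7]\[CH3:8]`, the methyl member `C[N:2](C)/[C:6](O)=[N:7]\[CH3:8]`. N2 carries a hydrogen and a methyl group in one, two methyl groups in the other. Nothing else is changed.

B: Then the varied group sits directly on a reacting atom. What happens around it?

A: The whole step for the hydrogen member is `C[NH:2]/[C:6](O)=[N:7]\[CH3:8]>>C[NH:2][CH3:8].O[C:6]#[N:7]`. C8-N2 forms, C8-N7 breaks and N2-C6 breaks. The methyl carbon C8 is bonded to N7 in the reactant and to N2 in the amine product, and the fragment of C6 and N7 with its hydroxyl group is the second product.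

B: And the reacting atoms N2, C6, N7 and C8 form a ring of four atoms at the transition state. N2 takes part in two of the three bonds. How high are the barriers, and what do the bonds at N2 look like at each saddle point?

A: A word on conventions: energies are given in electronic energy at B3LYP-D3/TZVP in the gas phase, unless something else is named, and a barrier is counted from the reactant as the data set optimised it on its own. The energies are the RGD1 data set's own, at B3LYP-D3/TZVP; the set assigned each saddle point to its reaction with a trained classifier and reports no path followed from any of them at a DFT level; bond orders and charges are ours, at B3LYP-D3(BJ)/def2-SVP on the data set's geometries. For the barrier, the calculation finds that from the hydrogen member to the methyl member the barrier in electronic energy at B3LYP-D3/TZVP in the gas phase (above the reactant as the data set optimised it on its own) goes down by 8.2 kcal/mol, from 92.4 kcal/mol to 84.2 kcal/mol.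

B: Now the new bond at N2. How long is it, set beside the one that C8 gives up?

A: In the optimised structure, C8-N2 at the transition state of the hydrogen member, 2.10 Å, is shorter than C8-N7, 2.28 Å. With the second methyl group in place, C8-N2 at the transition state of the methyl member, 2.10 Å, is shorter than C8-N7, 2.26 Å.

B: And the other bond at N2, the one to C6?

A: Here N2-C6 at the transition state of the hydrogen member, 1.47 Å, is shorter than C8-N7, 2.28 Å. For the other saddle point, C8-N7 at the transition state of the methyl member, 2.26 Å, is longer than N2-C6, 1.47 Å.

B: Lengths are one thing. How far has each bond changed?

A: For that, by bond order is meant the Wiberg bond order in the IAO basis, at B3LYP-D3(BJ)/def2-SVP on the data set's geometries. On the methyl transfer, at the transition state of the hydrogen member, C8-N2 is less advanced than C8-N7, and at the transition state of the hydrogen member, N2-C6 is less advanced than C8-N7.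

B: The same two questions for the dimethylamino compound?

A: There, at the transition state of the methyl member, C8-N2 is less advanced than C8-N7, and at the transition state of the methyl member, N2-C6 is less advanced than C8-N7.

B: Put the two saddle points side by side, then.

A: Computed, the two members are about the same in the C8-N2 distance, the C8-N7 distance, the N2-C6 distance, the mean share of their change in bond order that the three forming and breaking bonds have made and the synchronicity, all at the transition state.

B: What about the products? The amine differs, `CNC` against `CN(C)C`, while `N#CO` is common to both.

A: For the two product sides, the reaction energy in electronic energy at B3LYP-D3/TZVP in the gas phase (between the molecules of the two sides, each as the data set optimised it on its own) for the hydrogen member, 32.9 kcal/mol, is higher than that for the methyl member, 26.7 kcal/mol.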